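`CC(=O)OC[N+:2](=[CH2:4])[CH-:10]/[CH:7]=[CH:5]\[CH3:9]`

How far has H9 travelled between C9 and C4 at the transition state, and what does the passage cost?

The step is drawn as `CC(=O)OC[N+:2](=[CH2:4])[CH-:10]/[CH:7]=[CH:5]\[CH3:9]>>CC(=O)OC[N:2]([CH3:4])/[CH:10]=[CH:7]\[CH:5]=[CH2:9]`.

The step drawn here, read from left to right, is a [1,6] shift of hydrogen from a methyl group, cis to the dipole on the far carbon of the vinyl group, to the methylene end of a vinyl azomethine ylide, giving an N-methyl-1-aminodiene.

On the left, N2 carries a formal positive charge and a double bond to C4, while C10, also bound to N2, carries the formal negative charge. From C10 the chain runs to C7, which is double-bonded to C5. C5 bears the methyl carbon C9, and H9 is one of the hydrogens of that methyl group. The third substituent on N2 is a methylene group linked through oxygen to an acetyl group, and none of its bonds is drawn differently on the right.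

H9-C9 breaks and H9-C4 forms. The skeleton changes in the same step: N2-C4 and C5-C7 each drop to a single bond, while C9-C5 and C7-C10 each rise to a double bond. What are the distances from H9 to the two carbons at the saddle point? How much of each bond change has been made there? Does H9 change its charge on the way?

The optimised saddle point has H9-C4 at 1.58 Å and H9-C9 at 1.24 Å at the transition state. The ends of the path give the scale for these distances: it starts with H9-C9 at 1.12 Å at the reactant end of the path and ends with H9-C4 at 1.10 Å at the product end of the path.

Distances leave the progress of each bond open, and bond orders address it. The bond orders are of Wiberg's kind, in the IAO basis and the charges are IAO charges, at B3LYP-D3(BJ)/def2-SVP. H9-C4 stands at 27% of its change in bond order at the transition state, and H9-C9 stands at 29% of its change in bond order. Set side by side, at the transition state, H9-C9 and H9-C4 are about equally far along. The calculation assigns the shift a synchronicity of 0.98 at the transition state.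

For the two skeletal bonds drawn single on the right, the saddle point has an N2-C4 bond order of 1.24 at the transition state and a C5-C7 bond order of 1.50. The two drawn double on the right show a C9-C5 bond order of 1.26 and a C7-C10 bond order of 1.40. This is an early transition state, and the path has a single stage.

The charge question comes next. The migrating atom shows a charge of 0.13 e on H9 at the reactant end of the path and a charge of 0.13 e on H9 at the transition state. For the carbon it leaves, the pair is a charge of -0.39 e on C9 at the reactant end of the path with a charge of -0.37 e on C9 at the transition state. For the carbon it reaches, the pair is a charge of -0.33 e on C4 at the reactant end of the path with a charge of -0.30 e on C4 at the transition state.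

How high is the passage, and where does the step end? For the energies, the level is ωB97M-V/def2-TZVP//B3LYP-D3(BJ)/def2-SVP in the gas phase, the energies are given in free energy (harmonic, 1 M) and a barrier is counted from the reactant at its lowest located minimum, unless something else is named. The step has a 6.8 kcal/mol barrier in free energy (harmonic, 1 M) above the reactant at its lowest located minimum at ωB97M-V/def2-TZVP//B3LYP-D3(BJ)/def2-SVP in the gas phase. It ends with a reaction energy that comes to -29.4 kcal/mol in free energy (harmonic, 1 M) between the reactant and the product, each at its lowest located minimum at ωB97M-V/def2-TZVP//B3LYP-D3(BJ)/def2-SVP in the gas phase.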